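Start with what is drawn: `C/[C:8]([N:9]=[N+:5]=[N-:6])=[N:4]\c1ccc(C(F)F)cc1>>C[c:8]1[n:9][n:5][n:6][n:4]1-c1ccc(C(F)F)cc1`. What sits on the reacting atoms? C8 carries a methyl group and is double-bonded to N4. N4 carries a phenyl ring with a difluoromethyl group at the para position. N9 links C8 to the azide chain, which runs on through N5 to N6. The new bond is N4-N6. The drawn product holds a five-membered ring.

The step drawn here, read from left to right, is an azide-tetrazole ring closure.

What would you predict from the drawing alone? The forecaster reasoned that the lone pair on N4 would attack N6. The forecaster thought that the methyl group on C8 would help that attack slightly. It reasoned that the difluoromethyl group would drain density from the N4 lone pair. It thought that this would make N4 a poorer nucleophile toward N6. The aryl ring was expected to rotate partly out of conjugation at a small cost. The forecaster concluded that the barrier would sit a bit above that of a simple alkyl case. The closed ring was expected to lie clearly below the open azide. The forecaster judged that the aryl group would temper that gain somewhat.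

So how high is the climb? Before any number, one convention: unless something else is named, an energy here is an electronic energy at ωB97M-V/def2-TZVP on geometries from B3LYP-D3(BJ)/def2-SVP in the gas phase, and a barrier is counted from the reactant at its lowest located minimum. The calculation arrives at a barrier in electronic energy above the reactant at its lowest located minimum at ωB97M-V/def2-TZVP//B3LYP-D3(BJ)/def2-SVP in the gas phase that comes to 15.2 kcal/mol. The blind forecast of 18.0 kcal/mol for the barrier in electronic energy above the reactant at its lowest located minimum at ωB97M-V/def2-TZVP//B3LYP-D3(BJ)/def2-SVP in the gas phase was 2.8 kcal/mol too high.

Now walk through the kinds of energy. Include zero-point energy and you reach a barrier in electronic energy with zero-point energy above the reactant at its lowest located minimum at ωB97M-V/def2-TZVP//B3LYP-D3(BJ)/def2-SVP in the gas phase that comes to 14.7 kcal/mol. For enthalpy you get a barrier in enthalpy above the reactant at its lowest located minimum at ωB97M-V/def2-TZVP//B3LYP-D3(BJ)/def2-SVP in the gas phase that comes to 14.2 kcal/mol.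

What is the free energy of activation? It is the difference in Gibbs free energy between the saddle point and the reactant, the quantity that enters the rate constant.

The harmonic treatment yields a barrier in free energy (harmonic, 1 atm) above the reactant at its lowest located minimum at ωB97M-V/def2-TZVP//B3LYP-D3(BJ)/def2-SVP in the gas phase that comes to 14.8 kcal/mol. Treat the low modes separately and you find a barrier in free energy (low modes after Grimme, 1 atm) above the reactant at its lowest located minimum at ωB97M-V/def2-TZVP//B3LYP-D3(BJ)/def2-SVP in the gas phase that comes to 14.9 kcal/mol. And the standard state? The harmonic treatment then shows a barrier in free energy (harmonic, 1 M) above the reactant at its lowest located minimum at ωB97M-V/def2-TZVP//B3LYP-D3(BJ)/def2-SVP in the gas phase that comes to 14.8 kcal/mol, and the low-mode treatment shows a barrier in free energy (low modes after Grimme, 1 M) above the reactant at its lowest located minimum at ωB97M-V/def2-TZVP//B3LYP-D3(BJ)/def2-SVP in the gas phase that comes to 14.9 kcal/mol.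

From where have you been counting? Every barrier so far starts from the reactant at its lowest located minimum. The minimum at the reactant end of the path is a second zero. Counted from there, the calculation has a barrier in electronic energy above the minimum at the reactant end of the path at ωB97M-V/def2-TZVP//B3LYP-D3(BJ)/def2-SVP in the gas phase that comes to 15.3 kcal/mol.

Where does the step lead? The path has a reaction energy in electronic energy between the minima at the two ends of the path at ωB97M-V/def2-TZVP//B3LYP-D3(BJ)/def2-SVP in the gas phase that comes to -17.0 kcal/mol. It also has a reaction energy in electronic energy between the minima at the two ends of the path at B3LYP-D3(BJ)/def2-SVP in the gas phase that comes to -11.3 kcal/mol. The two sides show a reaction energy in electronic energy between the separate, relaxed molecules of the two sides at ωB97M-V/def2-TZVP//B3LYP-D3(BJ)/def2-SVP in the gas phase that comes to -17.1 kcal/mol. The blind forecast of -17.0 kcal/mol for the reaction energy in electronic energy between the separate, relaxed molecules of the two sides at ωB97M-V/def2-TZVP//B3LYP-D3(BJ)/def2-SVP in the gas phase was 0.1 kcal/mol too high, which counts as a hit.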